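`COC[C:3]1=[C:8](C)[C@:2]2(C)[N:9]=[N:4][C@H:10]1[N:5]=[N:6]2`

Note to self: read the bridgeheads first. C2 is a bridgehead carbon carrying a methyl group, and C10, the other bridgehead, carries a hydrogen. Next to C2 sits C8 with a second methyl group. Next to C10 sits C3 with the methoxymethyl group, and C3 and C8 share the carbon-carbon double bond. Two nitrogen bridges span C2 and C10: N9 and N4 make one, N6 and N5 the other, each pair joined by a double bond.

The step as drawn: `COC[C:3]1=[C:8](C)[C@:2]2(C)[N:9]=[N:4][C@H:10]1[N:5]=[N:6]2>>COC[c:3]1[cH:10][n:4][n:9][c:2](C)[c:8]1C.[N:5]#[N:6]`. The step drawn here, read from left to right, is a retro-Diels-Alder loss of dinitrogen from the bicyclic adduct of an azine and an alkyne. C2-N6 and N5-C10 break, and N5 and N6 leave as dinitrogen, `N#N`. The ring of C2, C8, C3, C10, N4 and N9 remains, as `COCc1cnnc(C)c1C`.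

The forecaster reasoned that losing dinitrogen and stabilizing the ring would make the step strongly downhill. The forecaster concluded that the transition state should resemble the reactant and be early. The forecaster reasoned that a ring already part of the way to its final state should bring the barrier below those of saturated bicyclic analogues. The forecaster argued that quaternary C2 would hold a weaker bond to nitrogen than C10 and would better carry developing radical or cationic character. It expected C2-N6 to lengthen ahead of N5-C10. The forecaster pictured one continuous stage through a single transition state with no intermediate.

Conventions for the path: unless the sentence names something else, read every energy as electronic energy at B3LYP-D3(BJ)/def2-SVP in the gas phase and every barrier as measured from the minimum at the reactant end of the path. Also, by bond order is meant the Wiberg bond order in the IAO basis.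

Where does the transition state lie? The transition state is reached at 15% of the stretch of the path in which the bonds change. The bonds to read there are C2-N6 and N5-C10. 15% into the stretch of the path in which the bonds change, the electronic energy at B3LYP-D3(BJ)/def2-SVP in the gas phase stands at 1.3 kcal/mol above the minimum at the reactant end of the path; C2-N6 is 1.70 Å long (bond order 0.69), N5-C10 is 1.68 Å long (0.71).

Now the height of that saddle. The calculation gives a barrier of 2.1 kcal/mol at ωB97M-V/def2-TZVP//B3LYP-D3(BJ)/def2-SVP in the gas phase, in electronic energy, above the minimum at the reactant end of the path. Next comes a barrier of 1.3 kcal/mol at B3LYP-D3(BJ)/def2-SVP in the gas phase, in electronic energy, above the minimum at the reactant end of the path. The blind forecast of 21.0 kcal/mol for the barrier in electronic energy above the minimum at the reactant end of the path at B3LYP-D3(BJ)/def2-SVP in the gas phase lies 19.7 kcal/mol over the calculated value.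

The blind forecast that the transition state would be early holds: early or late is judged here by the bond orders: on average the two breaking bonds have come 23% of their way at the transition state (early under 40%, late over 60%), which makes it early; the place on the way, in per cent of the stretch, is a second measure.

Do C2-N6 and N5-C10 change one after the other? The blind forecast that C2-N6 would change before N5-C10 along the path does not hold: along the path C2-N6 and N5-C10 change together. C2-N6 is half changed at 33% of the stretch of the path in which the bonds change, and N5-C10 is half changed at 33% of that stretch.

How many stages does the path have? The blind forecast that the path would run in one stage holds: the path runs in one stage.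

Then C2-N6 and N5-C10 once more, past the saddle. 73% into the stretch of the path in which the bonds change, the electronic energy at B3LYP-D3(BJ)/def2-SVP in the gas phase stands at 30.4 kcal/mol below the minimum at the reactant end of the path; C2-N6 is 2.22 Å long (bond order 0.11), N5-C10 is 2.24 Å long (0.11). The path goes on beyond the point at 73% of that stretch: the energy there is still 31.5 kcal/mol above the minimum at the product end of the path. The step has a -61.9 kcal/mol reaction energy at B3LYP-D3(BJ)/def2-SVP in the gas phase, in electronic energy, between the minima at the two ends of the path.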